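`C=[C:4](C)[NH:2][C:8](C(C)(C)C)=[O:1]`

Which bonds have to be made and broken among C4, O1, N2 and C8 in `C=[C:4](C)[NH:2][C:8](C(C)(C)C)=[O:1]>>[H]/[N:2]=[C:8](\C(C)(C)C)[O:1][C:4](=C)C`? A carbon-oxygen bond forms, a carbon-nitrogen bond breaks, a carbon-nitrogen single bond becomes a double bond and a carbon-oxygen double bond becomes a single bond: this pattern the step shares with the other members of its class, steps that start from one molecule, all from two public data sets, all recomputed alike. In the steps of one class the same bonds change and the same ones share an atom; the members have at most 10 non-hydrogen atoms.

What is the starting molecule? It is a secondary amide of pivalic acid. The carbonyl carbon C8 carries a tert-butyl group and a double bond to O1, and a single bond joins it to N2. N2 bears one hydrogen and has C4 as its third neighbour. C4 is the inner carbon of an isopropenyl group: it carries a methyl group and a double bond to a methylene end, and it bears no hydrogen.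

Which atom changes its partner? That atom is C4. C4-N2 breaks, and the new bond C4-O1 forms. The two bonds from C8 to its heteroatoms change in order in the same step: C8-N2 rises to a double bond, and C8-O1 drops to a single bond.

What do the reacting atoms make at the saddle point? There C4, N2, C8 and O1 form a ring of four atoms.

What is new in the product? It is an imidate, the isopropenyl ester of an imidic acid. O1 now bridges C8 and C4. C8 bears O1, the tert-butyl group and a double bond to N2, and N2 has C8 as its one heavy neighbour.

Both barriers are electronic energies in the gas phase, counted from the minimum at the reactant end of the path, on geometries from B3LYP-D3(BJ)/def2-SVP. This step's barrier reads 65.8 kcal/mol at B3LYP-D3(BJ)/def2-SVP and 62.7 kcal/mol at ωB97M-V/def2-TZVP, a move by -3.1 kcal/mol. For that change the class's median is -1.3 kcal/mol over 122 steps computed alike; eight of ten lie between -2.6 kcal/mol and +2.0 kcal/mol; this step lies under the lower end of that span. A median move of -1.3 kcal/mol is less than the scatter around it: the allowance counts for more than the median; for a next step computed alike expect the barrier at ωB97M-V/def2-TZVP within 3.3 kcal/mol of its barrier at B3LYP-D3(BJ)/def2-SVP plus the class's median: in the class itself that held for eight of ten or more of the steps. Taken as it is, this step's barrier at B3LYP-D3(BJ)/def2-SVP misses the one at ωB97M-V/def2-TZVP by 3.1 kcal/mol; with the median added it reads 64.5 kcal/mol and misses by 1.8 kcal/mol: within the allowance; that allowance is the span's longer side from the median: a step can lie beyond the end nearer the median and within the allowance. This step belongs to the 122 steps counted.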